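`N1O[CH:5]([OH:2])[N:1]=[CH:6]1`

A hydroxyl group on C5 stands next to the double bond between N1 and C6 in the reaction `N1O[CH:5]([OH:2])[N:1]=[CH:6]1>>N1O[CH:5]=[N:1][CH:6]1[OH:2]`. The class of this step gathers steps that start from one molecule, drawn from a public data set and recomputed at one level, in each of which, as here, a carbon-oxygen bond forms, a carbon-oxygen bond breaks, a carbon-nitrogen single bond becomes a double bond and a carbon-nitrogen double bond becomes a single bond. In the steps of one class the same bonds change and the same ones share an atom; the members have at most 9 non-hydrogen atoms. The reactant is a neutral five-membered ring with one oxygen and two nitrogens, in which the ring oxygen is bonded directly to a ring nitrogen that bears one hydrogen. C5 lies between that ring oxygen and N1; it is a saturated carbon, and beyond its ring bonds it bears one hydrogen and the hydroxyl oxygen O2. C6 lies between N1 and the hydrogen-bearing ring nitrogen; it bears one hydrogen and is joined to N1 by the double bond. N1 carries no hydrogen and no substituent, and its two neighbours are the two carbons that react. O2 is the atom that changes partner: C5-O2 breaks and C6-O2 forms. Within the ring, C6-N1 drops to a single bond and C5-N1 rises to a double bond. At the saddle point, C5, N1, C6 and O2 form a ring of four atoms. The product bears its hydroxyl group on C6, now a saturated carbon, and C5 bears one hydrogen beyond its ring bonds. In this class one molecule passes through the saddle point; its barriers here are measured from the minimum at the reactant end of the path, at B3LYP-D3(BJ)/def2-SVP, on that level's own geometries and harmonic frequencies, the gas ideal at 1 atm, 298.15 K. To reach a free energy of activation the electronic barrier is corrected for zero-point energy, for thermal enthalpy and, through minus the temperature times its change, for entropy. This step has an electronic barrier of 63.2 kcal/mol; in free energy it stands at 61.5 kcal/mol: a correction of -1.7 kcal/mol. 66 steps counted for the class: a median correction of -1.5 kcal/mol, four in five between -2.9 kcal/mol and -0.5 kcal/mol; this step's correction lies inside that range. Taking 1.5 kcal/mol off the electronic barrier of each of these steps gave the one in free energy to within 1.4 kcal/mol in at least four cases in five: the margin to keep. 63.2 kcal/mol less 1.5 kcal/mol leaves 61.7 kcal/mol; computed: 61.5 kcal/mol; the gap, 0.2 kcal/mol, lies inside the margin.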